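In `[CH:5]#[N+:4][NH-:8].CCCC[C:1]#[CH:2]>>CCCC[c:1]1[nH:8][n:4][cH:5][cH:2]1`, two bonds have to be made: C5-C2 and N8-C1. Nothing is drawn as breaking outright. C5-N4 and C2-C1 are triple bonds on the left, and on the right both stand in a five-membered ring that also holds N8.

The step drawn here, read from left to right, is a 1,3-dipolar cycloaddition of a nitrile imine to an alkyne.

Which atoms meet? The chain C5, N4, N8 has a formal positive charge on N4 and a formal negative charge on N8, and its two ends are the atoms that take up new partners. C1 carries the butyl chain and C2 carries a hydrogen. C5 meets C2, and N8 meets C1.

Where was the saddle point found? The saddle point, with its ring of five reacting atoms, and the minima on both sides were optimised at B3LYP-D3(BJ)/def2-SVP in gas phase. Every other level named here is a single point on those geometries.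

How far does the barrier differ from level to level? Energies are given in electronic energy at B3LYP-D3(BJ)/def2-SVP in the gas phase and a barrier is counted from the separated molecules, unless something else is named. Begin with one term of the geometry's own level: at B3LYP-D3(BJ)/def2-SVP, in electronic energy, the D3(BJ) dispersion term lowers the barrier, counted from the separated molecules, by 4.5 kcal/mol. Then comes a second level on the same basis set: with B3LYP-D3(BJ)/def2-SVP as the reference, PBE0-D3(BJ)/def2-SVP//B3LYP-D3(BJ)/def2-SVP moves the barrier, counted from the separated molecules, by no more than 0.5 kcal/mol, in electronic energy in the gas phase: the two values count as about the same. Two levels with other basis sets remain. For the first of these, with B3LYP-D3(BJ)/def2-SVP as the reference, M06-2X/6-311+G(d,p)//B3LYP-D3(BJ)/def2-SVP gives a barrier, counted from the separated molecules, that is 2.8 kcal/mol higher, in electronic energy in the gas phase. For the other, with B3LYP-D3(BJ)/def2-SVP as the reference, ωB97X-D/def2-TZVP//B3LYP-D3(BJ)/def2-SVP gives a barrier, counted from the separated molecules, that is 4.7 kcal/mol higher, in electronic energy in the gas phase.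

How high is the barrier itself, then, in the same order of levels? The geometry's own level yields a 6.7 kcal/mol barrier at B3LYP-D3(BJ)/def2-SVP in the gas phase, in electronic energy, above the separated molecules. The single point with the dispersion term left out comes to an 11.2 kcal/mol barrier at B3LYP/def2-SVP//B3LYP-D3(BJ)/def2-SVP in the gas phase, in electronic energy, above the separated molecules. Next comes a 6.2 kcal/mol barrier at PBE0-D3(BJ)/def2-SVP//B3LYP-D3(BJ)/def2-SVP in the gas phase, in electronic energy, above the separated molecules. After it stands a 9.5 kcal/mol barrier at M06-2X/6-311+G(d,p)//B3LYP-D3(BJ)/def2-SVP in the gas phase, in electronic energy, above the separated molecules. The remaining single point brings an 11.4 kcal/mol barrier at ωB97X-D/def2-TZVP//B3LYP-D3(BJ)/def2-SVP in the gas phase, in electronic energy, above the separated molecules.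

What energy separates the two sides of the step, once the new ring is closed? The geometry's own level yields a reaction energy of -110.0 kcal/mol at B3LYP-D3(BJ)/def2-SVP in the gas phase, in electronic energy, between the separate, relaxed molecules of the two sides. With the dispersion term left out, the step has a reaction energy of -104.7 kcal/mol at B3LYP/def2-SVP//B3LYP-D3(BJ)/def2-SVP in the gas phase, in electronic energy, between the separate, relaxed molecules of the two sides. Next comes a reaction energy of -121.0 kcal/mol at PBE0-D3(BJ)/def2-SVP//B3LYP-D3(BJ)/def2-SVP in the gas phase, in electronic energy, between the separate, relaxed molecules of the two sides. After it stands a reaction energy of -109.8 kcal/mol at M06-2X/6-311+G(d,p)//B3LYP-D3(BJ)/def2-SVP in the gas phase, in electronic energy, between the separate, relaxed molecules of the two sides. The remaining single point brings a reaction energy of -110.7 kcal/mol at ωB97X-D/def2-TZVP//B3LYP-D3(BJ)/def2-SVP in the gas phase, in electronic energy, between the separate, relaxed molecules of the two sides.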